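We have two molecules on the board, `CCOc1cc[c:6](-[c:9]2[n:8][o:3][c:1](=O)[o:4]2)o1` and `CN(C)C(=O)c1cc[c:6](-[c:9]2[n:8][o:3][c:1](=O)[o:4]2)o1`. Both are furans, and both carry on the furan carbon C6 a second five-membered ring: C9 is bonded to C6, and from C9 we go round through N8, O3, C1 and O4 back to C9, with a carbonyl oxygen on C1. Beside C6 stands the furan oxygen, and the other carbon bonded to that oxygen carries the one group that differs: ethoxy in one molecule, dimethylcarbamoyl in the other.

We write out the ethoxy reaction with its labels: `CCOc1cc[c:6](-[c:9]2[n:8][o:3][c:1](=O)[o:4]2)o1>>CCOc1cc[c:6]([N:8]=[C:9]=[O:4])o1.O=[C:1]=[O:3]`. C6-N8 forms, and C6-C9, N8-O3 and C1-O4 break. O3-C1 rises to a double bond, and C1 leaves as carbon dioxide. C9-O4 rises to a double bond in the isocyanate that now hangs on C6 through N8. The dimethylcarbamoyl reaction is drawn alike. The changed group stands on an atom that is neither a reacting atom nor a neighbour of one.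

What does the change do to the barrier? And do the forming and breaking bonds have the same lengths in the two transition states?

For the energies, the level is ωB97M-V/def2-TZVP//B3LYP-D3(BJ)/def2-SVP in the gas phase, the energies are given in electronic energy and a barrier is counted from the reactant at its lowest located minimum, unless something else is named. In the calculation, from the dimethylcarbamoyl member to the ethoxy member the barrier in electronic energy above the reactant at its lowest located minimum at ωB97M-V/def2-TZVP//B3LYP-D3(BJ)/def2-SVP in the gas phase goes down by 1.6 kcal/mol, from 43.9 kcal/mol to 42.3 kcal/mol. We fix our terms for the saddle points: bond orders are Wiberg bond orders in the IAO basis and charges are IAO charges, at B3LYP-D3(BJ)/def2-SVP. On the path, the transition state is central in both members.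

The group stands on the furan. We begin on the furan side of the reaction, with the one new bond. C6-N8 at the transition state of the ethoxy member, 2.05 Å, is shorter than that bond at the transition state of the dimethylcarbamoyl member, 2.09 Å. That new bond ends on N8, and N8 also holds the bond to O3 that breaks. N8-O3 at the transition state of the ethoxy member, 1.98 Å, is longer than that bond at the transition state of the dimethylcarbamoyl member, 1.93 Å. Going on round the ring from O3 through C1, we reach the bond to O4. C1-O4 at the transition state of the ethoxy member, 1.85 Å, is shorter than that bond at the transition state of the dimethylcarbamoyl member, 2.03 Å. That leaves C6-C9, and the charges on C9, N8 and C1. The two members are about the same in the C6-C9 distance, the charge on C9, the charge on N8 and the charge on C1, all at the transition state.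

How far has each bond come inside each molecule? At the transition state of the ethoxy member, C6-N8 is less advanced than N8-O3, and at the transition state of the ethoxy member, C6-N8 is less advanced than C1-O4. Against C6-C9, N8-O3 is further along than C6-C9 at the transition state of the ethoxy member, and C1-O4 is further along than C6-C9 at the transition state of the ethoxy member. We put the same questions to the dimethylcarbamoyl member. N8-O3 is further along than C6-N8 at the transition state of the dimethylcarbamoyl member, and at the transition state of the dimethylcarbamoyl member, C1-O4 is further along than C6-N8. Against C6-C9, at the transition state of the dimethylcarbamoyl member, N8-O3 is further along than C6-C9, and C1-O4 is further along than C6-C9 at the transition state of the dimethylcarbamoyl member. For the two bonds on C6, at the transition state of the dimethylcarbamoyl member, C6-C9 and C6-N8 are about equally far along.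

Where does the step end? The reaction energy in electronic energy between the separate, relaxed molecules of the two sides at ωB97M-V/def2-TZVP//B3LYP-D3(BJ)/def2-SVP in the gas phase for the ethoxy member, -37.3 kcal/mol, is higher than that for the dimethylcarbamoyl member, -40.6 kcal/mol.

Now the charges on the two ring oxygens that stand on breaking bonds. The charge on O4 at the transition state of the ethoxy member, -0.42 e, is more positive than that at the transition state of the dimethylcarbamoyl member, -0.45 e. For the other oxygen, the charge on O3 at the transition state of the dimethylcarbamoyl member, -0.31 e, is more positive than that at the transition state of the ethoxy member, -0.36 e. Does the charge on O3 go along with the barrier here?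

In this pair the lower barrier in electronic energy above the reactant at its lowest located minimum at ωB97M-V/def2-TZVP//B3LYP-D3(BJ)/def2-SVP in the gas phase goes with the more negative charge on O3 at the transition state.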